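`FC(F)(F)[C:1](=[CH:10]/[CH:11]=[CH2:6])/[CH:7]=[CH:9]\[CH3:2]`

The trifluoromethyl group sits on C1, the middle carbon of the seven-atom chain C2, C9, C7, C1, C10, C11, C6. C2 is a methyl carbon at one end of this chain, and C6 is a methylene end at the other.

Which bonds change? H2-C2 breaks and H2-C6 forms. C2-C9, C7-C1 and C10-C11 rise to double bonds, while C9-C7, C1-C10 and C11-C6 drop to single bonds. Reactant `C=C/C=C(\C=C/C)C(F)(F)F` and product `C=C/C=C(\C=C/C)C(F)(F)F` are drawn as the same molecule, with the methyl and methylene ends exchanged.

What should the structures lead one to expect? The forecaster reasoned that the chain would have to coil into a helix to bring C2 close to C6. It expected a barrier typical of such a constrained hydrogen transfer, raised by the cost of reaching the coiled conformer from the most extended minimum. The forecaster judged that the trifluoromethyl group would have a slight effect on the transfer. The forecaster reasoned that the process would be degenerate. It expected the two sides to lie level in energy, with at most a slight conformational difference.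

How high is the saddle point? Energies are given in electronic energy at ωB97M-V/def2-TZVP//B3LYP-D3(BJ)/def2-SVP in the gas phase, unless something else is named, and a barrier is counted from the reactant at its lowest located minimum. The calculation finds a barrier in electronic energy above the reactant at its lowest located minimum at ωB97M-V/def2-TZVP//B3LYP-D3(BJ)/def2-SVP in the gas phase that comes to 28.7 kcal/mol. On that height, the blind forecast of 26.0 kcal/mol for the barrier in electronic energy above the reactant at its lowest located minimum at ωB97M-V/def2-TZVP//B3LYP-D3(BJ)/def2-SVP in the gas phase came out 2.7 kcal/mol too low.

And how do the two sides compare? The computed result is a reaction energy of 0.0 kcal/mol in electronic energy between the separate, relaxed molecules of the two sides at ωB97M-V/def2-TZVP//B3LYP-D3(BJ)/def2-SVP in the gas phase. The blind forecast of 0.0 kcal/mol for the reaction energy in electronic energy between the separate, relaxed molecules of the two sides at ωB97M-V/def2-TZVP//B3LYP-D3(BJ)/def2-SVP in the gas phase came out exactly right, which counts as a hit.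

What becomes of the barrier in other kinds of energy? Next comes a barrier in electronic energy with zero-point energy above the reactant at its lowest located minimum at ωB97M-V/def2-TZVP//B3LYP-D3(BJ)/def2-SVP in the gas phase that comes to 26.4 kcal/mol. Enthalpy brings a barrier in enthalpy above the reactant at its lowest located minimum at ωB97M-V/def2-TZVP//B3LYP-D3(BJ)/def2-SVP in the gas phase that comes to 25.4 kcal/mol. The step to free energy brings a barrier in free energy (harmonic, 1 atm) above the reactant at its lowest located minimum at ωB97M-V/def2-TZVP//B3LYP-D3(BJ)/def2-SVP in the gas phase that comes to 27.5 kcal/mol.

The treatment of low modes after Grimme places the entropy of each vibration between that of a harmonic oscillator and that of a free rotor, closer to the rotor the softer the vibration, while zero-point energy and enthalpy stay harmonic. With this treatment the saddle point stands at a barrier in free energy (low modes after Grimme, 1 atm) above the reactant at its lowest located minimum at ωB97M-V/def2-TZVP//B3LYP-D3(BJ)/def2-SVP in the gas phase that comes to 27.4 kcal/mol. For the other standard state there are a barrier in free energy (harmonic, 1 M) above the reactant at its lowest located minimum at ωB97M-V/def2-TZVP//B3LYP-D3(BJ)/def2-SVP in the gas phase that comes to 27.5 kcal/mol and a barrier in free energy (low modes after Grimme, 1 M) above the reactant at its lowest located minimum at ωB97M-V/def2-TZVP//B3LYP-D3(BJ)/def2-SVP in the gas phase that comes to 27.4 kcal/mol.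

What do other functionals and basis sets give on the same structures? On the geometries optimised at B3LYP-D3(BJ)/def2-SVP, the saddle point's and those of the minima on both sides, the barrier in electronic energy above the reactant at its lowest located minimum in the gas phase comes to 21.1 kcal/mol at B3LYP-D3(BJ)/def2-SVP, 23.3 kcal/mol at B3LYP-D3(BJ)/def2-TZVP, 26.8 kcal/mol at M06-2X/def2-TZVP and 28.7 kcal/mol at ωB97M-V/def2-TZVP. Counted from the first of these entries, going from B3LYP-D3(BJ)/def2-SVP to B3LYP-D3(BJ)/def2-TZVP//B3LYP-D3(BJ)/def2-SVP, in electronic energy in the gas phase, raises the barrier, counted from the reactant at its lowest located minimum, by 2.2 kcal/mol, and going from B3LYP-D3(BJ)/def2-SVP to M06-2X/def2-TZVP//B3LYP-D3(BJ)/def2-SVP, in electronic energy in the gas phase, raises the barrier, counted from the reactant at its lowest located minimum, by 5.7 kcal/mol.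

Finally, does a surrounding continuum move the barrier? Going from the gas phase to a conductor-like polarizable continuum model of acetonitrile at B3LYP-D3(BJ)/def2-SVP, in electronic energy, moves the barrier, counted from the reactant at its lowest located minimum, by 0.1 kcal/mol, which counts as about the same, and going from the gas phase to the SMD (solvation model based on density) continuum model of acetonitrile at B3LYP-D3(BJ)/def2-SVP, in electronic energy, moves the barrier, counted from the reactant at its lowest located minimum, by 0.5 kcal/mol, which counts as about the same. For the other medium, going from the gas phase to a conductor-like polarizable continuum model of toluene at B3LYP-D3(BJ)/def2-SVP, in electronic energy, moves the barrier, counted from the reactant at its lowest located minimum, by 0.0 kcal/mol, which counts as about the same, and going from the gas phase to the SMD (solvation model based on density) continuum model of toluene at B3LYP-D3(BJ)/def2-SVP, in electronic energy, moves the barrier, counted from the reactant at its lowest located minimum, by 0.4 kcal/mol, which counts as about the same.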